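In `CC(C)/[CH:7]=[S+:8]/[O-:6].FC(F)[C:9]#[CH:3]>>CC(C)[C@H:7]1[S:8][O:6][CH:3]=[C:9]1C(F)F` the bonds to be made are C7-C9 and O6-C3, the bonds drawn with a new order are C7-S8 and C9-C3, and no bond is drawn as breaking. As drawn, from left to right, this step is a 1,3-dipolar cycloaddition of a sulfine (a thiocarbonyl oxide) to an alkyne. The sulfine is a chain of three heavy atoms, C7, S8 and O6. C7 carries one hydrogen and an isopropyl group and is joined to S8 by a double bond. S8 bears the positive formal charge and is joined by a single bond to O6, which bears the negative formal charge. The alkyne contains the triple bond C9-C3. C3 is its terminal carbon and carries one hydrogen, while C9 carries a difluoromethyl group, whose carbon holds two fluorine atoms and one hydrogen. The two ends of the chain, C7 and O6, meet the two alkyne carbons. The new bond C7-C9 links the carbon end of the sulfine to the substituted alkyne carbon, and the new bond O6-C3 links the oxygen end to the terminal alkyne carbon. C7-S8 drops to a single bond, and C9-C3 drops from a triple to a double bond. S8-O6 is drawn as a single bond on both sides of the arrow. The isopropyl and difluoromethyl groups contain none of the bonds that change. New in the product is an uncharged five-membered ring of C7, S8, O6, C3 and C9, with its one double bond between the two former alkyne carbons. C7 is now a stereocentre with four different neighbours: hydrogen, the isopropyl group, S8 and C9. C3 now bears O6 in addition to its hydrogen. B3LYP-D3(BJ)/def2-SVP, gas phase, for energies, geometries and harmonic frequencies alike; in this class two molecules meet at the saddle point, and both barriers count from the separated molecules. Added here is the change in zero-point energy, the energy that a molecule's vibrations keep even at absolute zero. This reaction's barrier: 7.4 kcal/mol in electronic energy, 8.6 kcal/mol with zero-point energy; the correction is +1.2 kcal/mol. 615 reactions counted for the class: a median correction of +1.0 kcal/mol, four in five between +0.7 kcal/mol and +1.3 kcal/mol. What to try on a further reaction of the class: add 1.0 kcal/mol, allow a margin of 0.3 kcal/mol; at least four cases in five stayed inside that. This reaction's own sum, 8.4 kcal/mol, misses the computed 8.6 kcal/mol by 0.2 kcal/mol: inside the margin.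

How often such an estimate holds was counted on some computed cases of the class; for further cases it may hold less often.

The def2-SVP basis is too small for the bonds of oxidised sulfur. With the geometries unchanged, a better level, ωB97M-V/def2-TZVP, gives this step an electronic barrier of 18.6 kcal/mol.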